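Read as drawn, the reactant carries a methyl ester and an ortho-chlorophenyl group on the two carbons of its substituted alkene, and the product side holds the same two groups on adjacent ring carbons: `COC(=O)[C:5]1=[C:1](c2ccccc2Cl)[C@H:8]2O[C@@H:2]1[CH:3]=[CH:4]2>>COC(=O)[c:5]1[c:1](-c2ccccc2Cl)[cH:8]o[cH:2]1.[CH:4]#[CH:3]`. As drawn, from left to right, this step is a retro-Diels-Alder loss of an alkyne from a 7-oxanorbornadiene to a furan.

The reactant is a bicycle whose two bridgehead carbons, C2 and C8, are joined by an oxygen bridge, and each bridgehead bears one hydrogen. Two carbon bridges link the same bridgeheads. One of them is the unsubstituted alkene, a double bond between C3 and C4, with one hydrogen on each of these carbons. The other is the double bond between C1 and C5. C5 carries the ester through its carbonyl carbon, and C1 carries the aryl ring, whose chlorine stands ortho to the point of attachment. C5 is bonded to C2 and C1 to C8, so the ester stands next to one bridgehead and the aryl ring next to the other, and the two bridgeheads differ as drawn. The bridges make up two five-membered rings that contain the oxygen and one six-membered ring of carbon alone.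

Two bonds break, C8-C4 and C2-C3, and each joins a bridgehead to the unsubstituted bridge. The pair of carbons C3 and C4 leaves as ethyne, and C3-C4 rises to a triple bond. C8-C1 and C5-C2 each rise to a double bond, and C1-C5 drops to a single bond. The bonds to the bridging oxygen stay in place. The drawn structures fix which bonds differ between the two sides; the timing of these changes lies outside what they show. The new furan ring has C2 and C8 flanking its oxygen, each with its hydrogen, the ester on C5 and the aryl ring on C1.

Counted from the reactant at its lowest located minimum; in this class one molecule passes through the saddle point; all at B3LYP-D3(BJ)/def2-SVP, geometries and harmonic frequencies too, as an ideal gas at 298.15 K and 1 atm. Added here are the changes in zero-point energy and thermal enthalpy and the entropy term, which is minus the temperature times the change in entropy. A correction of -3.6 kcal/mol leads from 37.5 kcal/mol in electronic energy to 33.9 kcal/mol in free energy. By itself the entropy term is -0.9 kcal/mol: on one molecule's way to the saddle point, translation and nearly all rotation stay as they were. 196 reactions counted for the class: a median correction of -3.8 kcal/mol, four in five between -4.4 kcal/mol and -3.0 kcal/mol; here it lies inside that range. What to try on a further reaction of the class: take off 3.8 kcal/mol, allow a margin of 0.8 kcal/mol; at least four cases in five stayed inside that. 37.5 kcal/mol less 3.8 kcal/mol leaves 33.7 kcal/mol; computed: 33.9 kcal/mol; the gap, 0.2 kcal/mol, lies inside the margin.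

How often such an estimate holds was counted on some computed cases of the class; for further cases it may hold less often.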